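Read from the structures, the reaction is `[CH:6]#[N+:4][CH2-:2].CO[C:5](C)=[CH2:3]>>CO[C@@:5]1(C)[CH2:2][N:4]=[CH:6][CH2:3]1`. As drawn, from left to right, this step is a 1,3-dipolar cycloaddition of a nitrile ylide to an alkene. In the ylide, C6 carries one hydrogen and is triply bonded to N4, which bears the positive formal charge; N4 is also bonded to C2, a methylene carbon with the negative formal charge. In the alkene, C5 carries a methoxy group and a methyl group, and its double-bond partner C3 is a terminal methylene carbon. Two bonds form: C6-C3 joins the hydrogen-bearing end of the ylide to the methylene end of the alkene, and C2-C5 joins the methylene carbon of the ylide to the substituted alkene carbon. C3-C5 drops to a single bond. The product is an uncharged five-membered ring of C5, C2, N4, C6 and C3, with a carbon-nitrogen double bond where the ylide has its triple bond. Each barrier stands above the separated molecules; a solvent model enters by single points alone, on the geometries optimised in the gas phase; barriers are told in electronic energy, at B3LYP-D3(BJ)/def2-SVP. This step's barrier stands at 12.3 kcal/mol in the gas phase and at 13.6 kcal/mol in a conductor-like polarizable continuum model of toluene: the change of medium shifts the barrier by +1.3 kcal/mol. With 166 steps of this class counted, a median shift of +1.0 kcal/mol is found, and a span of +0.5 kcal/mol to +1.5 kcal/mol for eight of ten; this step belongs to those counted and lies within that span. Where a further step of this class comes in, its barrier in the gas phase plus 1.0 kcal/mol stands for the one in the conductor-like model of toluene, the margin being 0.5 kcal/mol, the farthest that the span runs from its median; no error of a continuum model is in that margin, only the spread of the shift. Worked through for this step, 12.3 kcal/mol plus 1.0 kcal/mol equals 13.3 kcal/mol, while the conductor-like model of toluene gives 13.6 kcal/mol; the gap, 0.3 kcal/mol, lies inside the margin; without the 1.0 kcal/mol of the rule the gap is 1.3 kcal/mol.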